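`O=C(CC[CH2:3][CH:2]1[CH2:1][CH2:6][N:7](C(=O)C2CCCCC2)[CH2:4][CH2:5]1)c1ncco1`

Every bond survives this step: the cyclohexane carbonyl group stays on N7, the chain stays on C2 through C3, the oxazole ketone stays at the far end of that chain, and a single drawing serves for start and end.

`O=C(CC[CH2:3][CH:2]1[CH2:1][CH2:6][N:7](C(=O)C2CCCCC2)[CH2:4][CH2:5]1)c1ncco1`

The ring nitrogen N7 sits directly opposite C2, and the moving part is the piperidine ring itself, read around its circuit as C5-C4-N7-C6-C1-C2. The step is a piperidine ring leaving its chair. In the chair, C3 on C2 is axial, and the ring begins as a chair and finishes as a twist-boat. Whether this chair is the lower of the two was not computed. Behind energies and geometries stands a neural network potential named OrbMol v2.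

The forecaster, holding only the drawing and the motion, began at N7, reasoning that its acyl group kept the nitrogen nearly planar, which eased the ring around C4-N7-C6 and removed some torsional strain from eclipsed geometries. The ring therefore seemed likely to leave its chair a little more easily than cyclohexane does, with a less costly twist-boat. The start also looked like a raised one, for the chain on C2 met the axial hydrogens on C4 and C6, though the flattening near nitrogen and dispersion between chain and ring softened those contacts. Moving to the twist-boat was judged to relieve most of that strain, which placed both the barrier and the end energy below those of an unsubstituted ring. The cyclohexyl carbonyl group and the distant oxazole ketone were taken as spectators, with the amide staying conjugated and the chain rotating freely. The forecaster then settled on a figure for the barrier and another for the twist-boat, both counted from this chair.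

The calculation followed the ring along this path, and its geometry comes first. The total pucker of the ring goes from 0.56 Å in the chair to 0.61 Å at the transition state and to 0.75 Å in the twist-boat. The angle sum at N7 goes from about 355° in the chair to 360° at the saddle point and to about 360° in the twist-boat. Counting starts at the starting minimum, in gas-phase electronic energy, if nothing else is said. The path passes over a saddle point 5.8 kcal/mol above the start in electronic energy. The path was followed from one starting conformer. For the barrier in electronic energy the guess came to 9.0 kcal/mol, 3.2 kcal/mol too high. The potential approximates ωB97M-V in def2-TZVPD. The same saddle carries a free energy barrier of 6.0 kcal/mol at 298 K (low modes after Grimme). The step ends 2.7 kcal/mol above its start in electronic energy, and in free energy at 298 K, the end minus the start is 2.8 kcal/mol. For end minus start in electronic energy the forecast stood at 3.5 kcal/mol, 0.8 kcal/mol too high. The twist-boat faces a barrier of 3.1 kcal/mol in electronic energy for the way back. This is the first leg of a ring inversion; the way on to the other chair was not computed.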